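As drawn, `CC[C:6]#[N+:1][CH2-:7].COC(OC)[C:2]#[C:5]C>>CC[C:6]1=[N:1][CH2:7][C:5](C)=[C:2]1C(OC)OC` brings the molecule `[CH2-:7][N+:1]#[C:6]CC` onto the alkyne `C[C:5]#[C:2]C(OC)OC`. Two bonds form, C6-C2 and C7-C5. C6 carries an ethyl group, C7 is a methylene end, C5 carries a methyl group, and C2 carries the dimethoxymethyl group. The product `CC[C:6]1=[N:1][CH2:7][C:5](C)=[C:2]1C(OC)OC` holds a five-membered ring. The second reaction starts from the alkyne `C[C:5]#[C:2]c1ccc(Br)cc1` and gives `CC[C:6]1=[N:1][CH2:7][C:5](C)=[C:2]1c1ccc(Br)cc1`. The one change is the group on C2, which here is 4-bromophenyl. That group stands directly on an atom that gains a bond, and nothing else differs.

The forecaster reasoned that the nitrile ylide would act as an electron-rich dipole and that the barrier would depend mainly on how well the alkyne would accept electron density. It reasoned that conjugation of the 4-bromophenyl group with the triple bond would lower the empty orbital of the alkyne and spread any charge building at C2. The forecaster thought that the acetal carbon of the dimethoxymethyl group could offer no such conjugation and would give only a weak inductive pull through its oxygens. The forecaster expected conjugation to be the dominant term. The forecaster expected the 4-bromophenyl member to have the lower barrier, with a clear gap between the two.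

The setting, unless another is named: electronic energy, ωB97M-V/def2-TZVP//B3LYP-D3(BJ)/def2-SVP, the gas phase; a barrier is measured from the complex of the two partners. The blind forecast that the 4-bromophenyl member would have the lower barrier does not hold: the barrier in electronic energy above the complex of the two partners at ωB97M-V/def2-TZVP//B3LYP-D3(BJ)/def2-SVP in the gas phase for the dimethoxymethyl member, 11.9 kcal/mol, is lower than that for the 4-bromophenyl member, 14.3 kcal/mol. As to the gap, the blind forecast of 3.0 kcal/mol for the gap by which the 4-bromophenyl member would lie below the other, both barriers taken in electronic energy above the complex of the two partners at ωB97M-V/def2-TZVP//B3LYP-D3(BJ)/def2-SVP in the gas phase, came out 5.4 kcal/mol too large. With the group on C2 exchanged, the calculation finds that the barrier in electronic energy above the complex of the two partners at ωB97M-V/def2-TZVP//B3LYP-D3(BJ)/def2-SVP in the gas phase of the 4-bromophenyl member lies 2.4 kcal/mol above that of the dimethoxymethyl member.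

Now the transition states, bond by bond. The changed group stands on C2, and the bond to ask about next is C6-C2. The optimised structures have a C6-C2 distance of 2.44 Å at the transition state of the dimethoxymethyl member and a C6-C2 distance of 2.47 Å at the transition state of the 4-bromophenyl member. The other forming bond is C7-C5, between the methylene end and the methyl-bearing carbon. Across the pair, C7-C5 at the transition state of the dimethoxymethyl member, 2.57 Å, is longer than that bond at the transition state of the 4-bromophenyl member, 2.47 Å. C7-C5 at the transition state of the dimethoxymethyl member, 2.57 Å, is longer than C6-C2, 2.44 Å, while C6-C2 at the transition state of the 4-bromophenyl member, 2.47 Å, and C7-C5, 2.47 Å, are about the same.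

The bond orders are of Wiberg's kind, in the IAO basis, at B3LYP-D3(BJ)/def2-SVP. C7-C5 and C6-C2 are about equally far along at the transition state of the dimethoxymethyl member, and the two members are about the same in the share of its change in bond order that C6-C2 has made and the share of its change in bond order that C7-C5 has made, all at the transition state. Along the path as a whole, the transition state is early in both members. Where the step ends, the reaction energy in electronic energy between the minima at the two ends of the path at ωB97M-V/def2-TZVP//B3LYP-D3(BJ)/def2-SVP in the gas phase for the dimethoxymethyl member, -92.9 kcal/mol, is lower than that for the 4-bromophenyl member, -89.2 kcal/mol.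

Does the C7-C5 distance at the transition state go along with the barrier here?

In this pair the lower barrier in electronic energy above the complex of the two partners at ωB97M-V/def2-TZVP//B3LYP-D3(BJ)/def2-SVP in the gas phase goes with the longer C7-C5 distance at the transition state.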